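`C/[N:3]=[N+:8](\C)[N-:6]C(=O)C(F)(F)F.N#CC[CH:7]=[CH2:4]>>C[N:3]1[N:8](C)[N:6](C(=O)C(F)(F)F)[CH2:4][C@H:7]1CC#N`

`C/[N:3]=[N+:8](\C)[N-:6]C(=O)C(F)(F)F.C[CH:7]=[CH2:4]>>C[N:3]1[N:8](C)[N:6](C(=O)C(F)(F)F)[CH2:4][C@H:7]1C`

The pair shown is made of two reactions of a single class: each time, from left to right as drawn, a 1,3-dipolar cycloaddition of an azimine to an alkene.

Same dipole on the left in both the cyanomethyl member and the methyl member: the azimine `C/[N:3]=[N+:8](\C)[N-:6]C(=O)C(F)(F)F`, a chain of three nitrogens. N3 carries a methyl, the central N8 carries a methyl and a formal plus charge, and N6 carries a trifluoroacetyl group and a formal minus charge. Next to it, the cyanomethyl member has the alkene `[CH2:4]=[CH:7]CC#N` and the methyl member has the alkene `[CH2:4]=[CH:7]C`. In each alkene, C7 is the substituted carbon and C4 is the methylene end.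

On the right, each member has one molecule, `C[N:3]1[C@H:7](CC#N)[CH2:4][N:6](C(=O)C(F)(F)F)[N:8]1C` for the cyanomethyl member and `C[C@@H:7]1[CH2:4][N:6](C(=O)C(F)(F)F)[N:8](C)[N:3]1C` for the methyl member. Each holds a five-membered ring of N3, N8, N6, C4 and C7. Two bonds are new on this side: N3-C7 forms and N6-C4 forms. N3-N8 drops to a single bond. C7-C4 drops to a single bond. The formal charges on N8 and N6 are gone.

The one group that changes is the substituent on C7: cyanomethyl in the cyanomethyl member, methyl in the methyl member. It stands directly on an atom whose bonds change, on both sides of the arrow. On the left, that atom is an alkene carbon; on the right, it is a ring carbon bonded to N3 and C4. In the cyanomethyl member, the cyano group stands further off, with a methylene between it and C7.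

Two reaction energies within 1.0 kcal/mol of each other are too close to call; otherwise the more negative one is named as the lower; neither the kind of energy nor the level changes: each number is an electronic reaction energy at B3LYP-D3(BJ)/def2-SVP; for both members the reaction energy is taken between the separate, relaxed molecules of the two sides, right-hand side less left-hand side; reactants and products keep their gas-phase structures, and the solvent model is applied to these in a single-point calculation.

In the gas phase the cyanomethyl member shows a reaction energy of -46.9 kcal/mol, the methyl member one of -44.8 kcal/mol: a difference of 2.1 kcal/mol, and the cyanomethyl member lies lower.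

In a conductor-like polarizable continuum model of toluene the reaction energy of the cyanomethyl member is -43.6 kcal/mol and that of the methyl member -41.6 kcal/mol; the cyanomethyl member's reaction energy is the lower of the two, by 2.0 kcal/mol.

Subtracting the cyanomethyl member's reaction energy from the methyl member's gives the energy of a formal exchange: the methyl member's reaction forwards, the cyanomethyl member's backwards.

Putting the conductor-like model of toluene in place of the gas phase shifts the cyanomethyl member's reaction energy by +3.3 kcal/mol and the methyl member's by +3.2 kcal/mol; with its sign, the difference is +2.1 kcal/mol before and +2.0 kcal/mol after the change, 0.1 kcal/mol apart.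

For 300 counted pairs from 222 reactions of the class, a pair's difference changes by a median of 0.5 kcal/mol, against 3.3 kcal/mol for a reaction energy alone, both as sizes; in eight pairs out of ten the change is 0.9 kcal/mol or less; a lower member is named in the gas phase in 235 pairs; in the conductor-like model of toluene that member stays lower in 218, gives way in none, and the call is too close in 17; the pairs counted for the class include this pair.

If a further pair from the class is to be judged, the difference in the gas phase is kept as the estimate in the conductor-like model of toluene, with 0.9 kcal/mol either way covering eight cases out of ten; in 218 of the 235 ranked pairs the lower member stays the same; for a single reaction energy the median shift is 3.3 kcal/mol: at least twice a difference's 0.5 kcal/mol; what is measured is the change of medium, not the error of the continuum model.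

Carried over unchanged, this pair's difference would be off by 0.1 kcal/mol, within the 0.9 kcal/mol allowed; in the gas phase as in the conductor-like model of toluene, the lower reaction energy belongs to the cyanomethyl member.

How often such an estimate holds was counted on some computed cases of the class; for further cases it may hold less often.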